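`C[Si:8](C)(C)[N:5]1C[C@H](C=O)[C:9]1=[O:1]>>C[Si:8](C)(C)[O:1][C:9]1=[N:5]C[C@@H]1C=O`

`C[Si:8](C)(C)[N:5]1CC[C:9]1=[O:1]>>C[Si:8](C)(C)[O:1][C:9]1=[N:5]CC1`

The two reactions shown share their class: either one, taken from left to right as drawn, is a 1,3-shift of a silyl group from nitrogen to oxygen.

Same in both reactions: a trimethylsilyl group, with its silicon labelled Si8, and a four-membered ring made of N5, C9 and two other carbons. On the left-hand side of each reaction, Si8 is bonded to the ring nitrogen N5, and C9 is a ring carbonyl carbon, double-bonded to O1 and single-bonded to N5. On the right-hand side of each, Si8 is bonded to O1, and C9 carries that oxygen by a single bond and is double-bonded to N5. The new bond is Si8-O1, and Si8-N5 is lost. N5-C9 rises to a double bond and C9-O1 drops to a single bond. The two members differ at one spot: the ring carbon bonded to C9. In the formyl member that carbon carries a formyl group on both sides of the reaction. In the hydrogen member the same carbon carries a hydrogen in that place, again on both sides. The changed group therefore stands on no atom whose bonds change: it sits next to C9, and a ring methylene separates its carbon from N5.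

Lower means further towards the negative; at 1.0 kcal/mol or less apart, two reaction energies are too close to call; the four reaction energies are computed at B3LYP-D3(BJ)/def2-SVP for the gas phase; the same structures, optimised at B3LYP-D3(BJ)/def2-SVP, are used for both kinds of energy, and the harmonic frequencies come from that level; one definition serves both members: right-hand side less left-hand side, taken between the reactant and the product, each at its lowest located minimum; zero-point correction means adding, for each molecule, the energy that its harmonic vibrations keep at absolute zero.

For the reaction energy in electronic energy the calculation returns 13.8 kcal/mol for the formyl member and 12.4 kcal/mol for the hydrogen member; the difference comes to 1.4 kcal/mol, and the lower value belongs to the hydrogen member.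

The formyl member's reaction energy in the zero-point-corrected energy amounts to 13.6 kcal/mol, the hydrogen member's to 12.2 kcal/mol: a difference of 1.4 kcal/mol, and the hydrogen member lies lower.

Run the hydrogen member's reaction forwards and the formyl member's backwards, on paper: the energy of that exchange is the hydrogen member's reaction energy less the formyl member's.

The shifts from electronic energy to the zero-point-corrected energy are -0.2 kcal/mol (the formyl member) and -0.2 kcal/mol (the hydrogen member): the difference stays at -1.4 kcal/mol, the same to the tenth.

For 216 counted pairs from 160 reactions of the class, by size, reaction energies shift by 0.4 kcal/mol in the median and differences change by 0.2 kcal/mol; eight in ten differences change by no more than 0.3 kcal/mol; for the 95 pairs that can be ranked in electronic energy, the ranking in the zero-point-corrected energy is the same in 87, reversed in none and too close to call in 8; this pair was itself counted for the class.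

Looking ahead to the next pair of this class, the difference in the zero-point-corrected energy can be put equal to the one in electronic energy, a rule that is off by 0.3 kcal/mol or less eight times out of ten; the ranking is kept in 87 of 95 ranked pairs; a difference changes by 0.2 kcal/mol in the median, a reaction energy on its own shifts by 0.4 kcal/mol: at least twice as much; agreement between the two settings is counted; the accuracy of the harmonic treatment is a separate matter.

In this pair the difference is the same to the tenth at both settings, within the rule's 0.3 kcal/mol; and the hydrogen member keeps the lower reaction energy from electronic energy to the zero-point-corrected energy.

How often such an estimate holds was counted on some computed cases of the class; for further cases it may hold less often.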